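How high is the barrier for this step, `c1n(C(C)=O)c2ccccc2c1N(C(=O)[CH2:8][Cl:2])c1ccc(cc1)Cl.OCC[S-:7]>>[CH2:8]([S:7]CCO)C(N(c1c2c(cccc2)n(c1)C(C)=O)c1ccc(Cl)cc1)=O.[Cl-:2]`, and how long are C8-S7 and C8-Cl2 in the transition structure?

The forecaster pictured a single backside displacement, with the thiolate sulfur S7 attacking the methylene carbon C8 and chloride leaving. It reasoned that several features should ease the barrier. The thiolate was thought to be a soft and polarisable nucleophile. Chloride should be a reasonable leaving group. The forecaster argued that the low-lying antibonding orbital of the amide carbonyl should mix with the breaking carbon-chlorine bond and help at C8. The forecaster argued that the acetyl group and the chloroaryl ring should make the substrate electron-poor and bind the anion firmly. It reasoned that the hydroxyl group might also interact with the sulfur. That contact would have to be given up in part at the saddle point, and this should raise the barrier a little. The forecaster assumed that entropy should add only a small amount. The forecaster judged the height of the barrier from these effects.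

For the lengths, it reasoned that the step should be clearly exergonic because a carbon-sulfur bond would form and chloride would be a stable anion. The transition state should therefore be early. The forecaster expected the carbon-chlorine bond to be stretched only moderately there. The forming carbon-sulfur bond should be long, well beyond its final length.

Now let us go to the calculation, one item at a time. What happens here is a displacement of chloride from a chloroacetamide by a thiolate. OrbMol v2 (a neural network potential) gave both energies and geometries. To read the height, note that gas-phase free energy (298 K and 1 atm, low modes after Grimme) is meant, measured from the complex of both partners, save where noted. For this step the calculation arrives at an 8.7 kcal/mol barrier, and the blind guess of 7.0 kcal/mol for the barrier lay 1.7 kcal/mol too low. The path was traced from a single starting conformer.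

Take the bond that forms, C8-S7. The saddle point shows a C8-S7 separation of 2.45 Å in the transition state. The forecast of 2.50 Å for C8-S7 ended up 0.05 Å too long. Its reference value is C8-S7 at 1.81 Å at the path's product end.

For the bonding itself, charges and Wiberg bond orders are from GFN2-xTB. The saddle point carries a C8-S7 bond order of 0.37 at the transition state. Charge has moved between the partners: the hydroxyethanethiolate has given up charge at the saddle point, and the substrate has taken up charge at the transition state. The three reacting atoms show an angle S7-C8-Cl2 of 178° in the transition state.

Then comes C8-Cl2, the bond that breaks. The optimised structure of the substrate has C8-Cl2 measuring 1.82 Å at the path's reactant end. The saddle point has a C8-Cl2 bond order of 0.48 in the transition structure, with C8-Cl2 at 2.21 Å at the saddle point. As for the breaking bond, the guess of 2.27 Å for C8-Cl2 came out 0.06 Å too long. The potential was built to copy ωB97M-V/def2-TZVPD.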